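`CS/[CH:2]=[CH:4]/[CH:8]=[CH2:5].C[N:3]=[O:9]`

What can I read off this step from its drawn structures alone?

Start with the groups at the reacting atoms: a methylthio group sits on C2 at one end of the diene, the other end, C5, is a methylene carbon, and a methyl group sits on N3 of the nitroso compound. The step as drawn is `CS/[CH:2]=[CH:4]/[CH:8]=[CH2:5].C[N:3]=[O:9]>>CS[C@@H:2]1[CH:4]=[CH:8][CH2:5][N:3](C)[O:9]1`. The step drawn here, read from left to right, is a hetero-Diels-Alder reaction of a diene with a heterodienophile.

On the left stand two molecules: the diene `[CH2:5]=[CH:8]/[CH:4]=[CH:2]/SC`, whose double bonds are C4-C2 and C5-C8, and nitrosomethane `C[N:3]=[O:9]`, whose double bond is N3-O9. On the right stands one molecule, `CS[C@@H:2]1[CH:4]=[CH:8][CH2:5][N:3](C)[O:9]1`, a six-membered ring of C2, C4, C8, C5, N3 and O9. Two bonds are new: C5-N3 forms, joining the methylene end to nitrogen, and C2-O9 forms, joining the sulfur-bearing carbon to oxygen. C4-C2 drops to a single bond, as do C5-C8 and N3-O9, and C8-C4 rises to a double bond. C2 now carries sulfur, oxygen, C4 and one hydrogen, and it is a stereocentre as drawn; N3 carries the methyl group, C5 and O9.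

The two levels differ in how the energy is computed, not in the structures: the geometries are those of B3LYP-D3(BJ)/def2-SVP; the comparison is of electronic energies in the gas phase; reaction energies are differences between the separate, relaxed molecules of the two sides. At B3LYP/def2-SVP this step's reaction energy is -29.6 kcal/mol; at B3LYP-D3(BJ)/def2-SVP it is -37.0 kcal/mol: a shift of -7.4 kcal/mol. For this class (648 counted steps), shifts run from -8.3 kcal/mol to -5.1 kcal/mol in eight cases of ten, with a median of -6.7 kcal/mol; this step, one of those counted, lies inside that span. Given a further step of the class, the class's rule gives that step's reaction energy at B3LYP-D3(BJ)/def2-SVP as the one at B3LYP/def2-SVP less 6.7 kcal/mol, with a margin of 1.6 kcal/mol (how far that span reaches from its median); the margin tells how well the one level can stand in for the other in this class, not how accurate either is. On this step: -29.6 kcal/mol less 6.7 kcal/mol gives -36.3 kcal/mol, where B3LYP-D3(BJ)/def2-SVP gives -37.0 kcal/mol; the difference, 0.7 kcal/mol, is inside the margin.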